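I start with what is drawn. One partner is `CC[S-:3]`, an ethyl group ending in a sulfur atom, S3, that carries the negative formal charge. The other is `C[CH:1](C)[Br:2]`. Its reacting carbon, C1, holds two methyl groups, one hydrogen and the bromine atom Br2. That makes C1 a secondary carbon.

Now the products. I read `CC[S:3][CH:1](C)C` and `[Br-:2]`. Sulfur is now joined to C1, and the two methyl groups are still there. Bromine has left as an anion, so the negative formal charge has moved from S3 to Br2.

I write down the bookkeeping. S3-C1 forms. C1-Br2 breaks. Nothing else in the drawn skeletons is altered. The whole event sits on three atoms.

What is open? How high is the barrier? Where along the path does the transition state lie? How do the two bonds stand at the saddle point relative to each other? Is there any stop on the way?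

I need my conventions before I look at anything. For the energies: unless something else is named, an energy here is an electronic energy at B3LYP-D3(BJ)/ma-def2-SVP (with p functions on hydrogen) in a conductor-like polarizable continuum model of acetonitrile, and a barrier is counted from the complex of the two partners; the geometries were optimised in that medium too. For the bonds: by bond order is meant the Wiberg bond order in the IAO basis, by charge the IAO charge.

I go to the reactant end and look at the three atoms there. How close is sulfur to C1, and what does the bond to bromine look like? 1% into the stretch of the path in which the bonds change, the electronic energy at B3LYP-D3(BJ)/ma-def2-SVP (with p functions on hydrogen) in a conductor-like polarizable continuum model of acetonitrile stands at 5.3 kcal/mol above the complex of the two partners; S3-C1 is 3.25 Å long (bond order 0.03), C1-Br2 is 2.17 Å long (0.81).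

Next I want the top of the path. Where is it? In the calculation, the transition state comes at 35% of the stretch of the path in which the bonds change. I look at the same two distances at that place. 35% into the stretch of the path in which the bonds change, the electronic energy at B3LYP-D3(BJ)/ma-def2-SVP (with p functions on hydrogen) in a conductor-like polarizable continuum model of acetonitrile stands at 11.5 kcal/mol above the complex of the two partners; S3-C1 is 2.89 Å long (bond order 0.26), C1-Br2 is 2.53 Å long (0.45).

Which of the two bonds has come further there? The computed bond orders say that at the transition state, C1-Br2 is further along than S3-C1. I can pin each bond down separately. C1-Br2 is half changed at 34% of the stretch of the path in which the bonds change. S3-C1 is half changed at 52% of that stretch.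

How does the saddle point rate on the whole? Judged by how far the bond changes have come, the transition state is early.

Now the height. The climb comes out as a barrier in electronic energy above the complex of the two partners at B3LYP-D3(BJ)/ma-def2-SVP (with p functions on hydrogen) in a conductor-like polarizable continuum model of acetonitrile that comes to 11.5 kcal/mol. A second treatment of the energy on the same geometries yields a barrier in electronic energy above the complex of the two partners at ωB97M-V/def2-TZVP//B3LYP-D3(BJ)/ma-def2-SVP (with p functions on hydrogen) in a conductor-like polarizable continuum model of acetonitrile that comes to 16.2 kcal/mol.

Is there a stop between the two ends? Following the computed path, the path runs in one stage.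

That leaves the product end. I look once again at sulfur, C1 and bromine, and at where the energy stands. 99% into the stretch of the path in which the bonds change, the electronic energy at B3LYP-D3(BJ)/ma-def2-SVP (with p functions on hydrogen) in a conductor-like polarizable continuum model of acetonitrile stands at 16.7 kcal/mol below the complex of the two partners; S3-C1 is 2.11 Å long (bond order 0.89), C1-Br2 is 3.14 Å long (0.03).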